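The groups on and next to the reacting atoms can be read off the reaction as drawn: `N#Cc1cccc([C:3]2=[C:1](C(F)(F)F)[C@H:5]3CC[C@@H:2]2[C:8]3=[O:7])c1>>N#Cc1cccc([C:3]2=[CH:2]CC[CH:5]=[C:1]2C(F)(F)F)c1.[C-:8]#[O+:7]`. As drawn, from left to right, this step is a cheletropic loss of carbon monoxide from a cyclic ketone to a diene.

The reactant is a bicyclic ketone, a six-membered carbocycle spanned by a one-carbon bridge. That bridge is the carbonyl carbon C8, which is double-bonded to O7, carries no hydrogen and is bonded to C5 and C2. Each of these two atoms is bonded to three carbons and one hydrogen, and both are drawn as stereocentres. Two methylene groups link C5 to C2 along one side of the carbocycle. Along the other side stand C1 and C3, joined by a double bond. C1 is bonded to C5 and carries the trifluoromethyl group. C3 is bonded to C2 and carries a phenyl ring with a cyano group meta to C3.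

Of the bonds to the bridge, C5-C8 breaks and C2-C8 breaks. C8 leaves with O7 as carbon monoxide, drawn with a triple bond between these two atoms, a formal negative charge on C8 and a formal positive charge on O7. In the diene, a six-membered carbocycle, neither C5 nor C2 is a stereocentre. Within that ring, C5-C1 rises to a double bond, C3-C2 rises to a double bond, and C1-C3 drops to a single bond.

Each barrier stands above the reactant at its lowest located minimum; the barriers told here are electronic energies, all at B3LYP-D3(BJ)/def2-SVP; a solvent model enters by single points alone, on the geometries optimised in the gas phase. This step's barrier is 35.0 kcal/mol in the gas phase and 36.3 kcal/mol in a conductor-like polarizable continuum model of acetonitrile: a change of +1.3 kcal/mol. Among the steps counted for the class, 453 in all, the median shift of the barrier is +1.9 kcal/mol; eight of ten lie between +1.0 kcal/mol and +2.4 kcal/mol; this step, itself counted, lies within that span. With a further step of the class in view, its barrier in the gas phase plus 1.9 kcal/mol stands for the one in the conductor-like model of acetonitrile; the margin that goes with the estimate is 0.9 kcal/mol, the span's greatest distance from the median; the margin takes up the spread of the shift: how near a continuum model comes to a real solvent is another matter. Taking this step as the case, 35.0 kcal/mol plus 1.9 kcal/mol is 36.9 kcal/mol, while the conductor-like model of acetonitrile gives 36.3 kcal/mol, a distance of 0.6 kcal/mol, inside the margin; without the 1.9 kcal/mol of the rule the gap is 1.3 kcal/mol.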